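Given the step `C[C:6](C)=[S+:5][O-:1].c1coc([C:2]2=[CH:7]CCC2)n1>>C[C:6]1(C)[S:5][O:1][C@:2]2(c3ncco3)CCC[C@H:7]12`, how long are the two new bonds at the transition state, how far along is that transition state, and how high is the barrier?

The forecaster could see the structures, the bonds that change, the level and the medium, and it could see no number of the calculation. The step drawn here, read from left to right, is a 1,3-dipolar cycloaddition of a sulfine (a thiocarbonyl oxide) to an alkene. Partner A is `C[C:6](C)=[S+:5][O-:1]`, which bears O1, S5 and C6, and partner B is `[CH:7]1=[C:2](c2ncco2)CCC1`, which bears C2 and C7.

Partner A carries two methyl groups on C6, and O1 stands on S5. Partner B is a five-membered carbon ring with its double bond between C2 and C7, and C2 bears an oxazole ring. C6-C7 and O1-C2 form, C7-C2 and C6-S5 drop to single bonds, and a new ring of five atoms closes through O1, S5, C6, C7 and C2. Throughout, by bond order is meant the Wiberg bond order in the IAO basis, by charge the IAO charge, at B3LYP-D3(BJ)/def2-SVP.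

The forecaster reasoned that the oxazole ring would draw electron density from the alkene and leave C7 as its electrophilic end. It reasoned that C6 would be the nucleophilic end of the dipole because of its two methyl groups, which is probably mistaken, as in a sulfine that end is usually the oxygen. From the polarity it had assumed, the forecaster expected C6-C7 to be the more advanced bond and the shorter one at the transition state, and it expected O1-C2 to trail it at a greater length. The forecaster judged that one bond ahead and one behind would give a moderate net bond order, and that the transition state would be central. The forecaster thought that the groups around C6 and C2 and the lost alkene conjugation would push the barrier up.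

In the calculation, the path has a single stage. For the carbon-carbon bond, the path holds C6-C7 at 1.57 Å at the product end of the path and C6-C7 at 2.09 Å at the transition state. The forecast of 2.18 Å for C6-C7 came out 0.09 Å too long, which counts as a hit. The carbon-oxygen bond comes with O1-C2 at 1.43 Å at the product end of the path and O1-C2 at 2.51 Å at the transition state. The forecast of 2.38 Å for O1-C2 came out 0.13 Å too short, which counts as a hit.

Three bonds of the old framework appear with a bond order of 1.19 for C6-S5, a bond order of 1.35 for C7-C2 and a bond order of 1.17 for S5-O1. For the forming bonds, the bond order of C6-C7 at the transition state, 0.49, is larger than that of O1-C2, 0.17. C6-C7 has covered 50% of the way to its product bond order at the transition state, and O1-C2 has covered 18% of the way to its product bond order. The two forming bonds have made 34% of their change in bond order on average. The blind forecast that the transition state would be central does not hold: the saddle point is early.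

On the energies, the level is ωB97M-V/def2-TZVP//B3LYP-D3(BJ)/def2-SVP in the gas phase and the energies are given in enthalpy, unless something else is named; a barrier is counted from the separated molecules. Over the whole step the calculation gives a reaction energy of -27.3 kcal/mol in enthalpy between the separate, relaxed molecules of the two sides at ωB97M-V/def2-TZVP//B3LYP-D3(BJ)/def2-SVP in the gas phase. The climb comes out as a 22.1 kcal/mol barrier in enthalpy above the separated molecules at ωB97M-V/def2-TZVP//B3LYP-D3(BJ)/def2-SVP in the gas phase. The blind forecast of 19.0 kcal/mol for the barrier in enthalpy above the separated molecules at ωB97M-V/def2-TZVP//B3LYP-D3(BJ)/def2-SVP in the gas phase came out 3.1 kcal/mol too low.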